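Groups on the reacting atoms in `N#C[C@H]1[C@H](Cl)[C@H:9]2[C:5](=O)[O:6][C@@H:7]1[CH:1]=[CH:2]2`: C9 has a carbon bearing chlorine next to it, C7 a carbon bearing the cyano group, and those two substituted carbons are bonded to each other. C9 and C7 carry one hydrogen each. C9 also holds the carbonyl carbon C5, which bears a doubly bonded oxygen and a singly bonded oxygen, O6, and O6 links on to C7. On the other side, C9 is joined to C2 and C7 to C1, with C1 and C2 sharing the alkene double bond. The drawn products are `O=[C:5]=[O:6]`, which is carbon dioxide, and `N#C[C@H]1[C@H](Cl)[CH:9]=[CH:2][CH:1]=[CH:7]1`, a cyclohexadiene. C9-C5 breaks and C7-O6 breaks. C5 leaves with both its oxygens, and O6-C5 rises to a double bond. In the carbon ring, C9-C2 rises to a double bond, C1-C7 rises to a double bond, and C2-C1 drops to a single bond. C9 and C7 now each bear a hydrogen and one end of a new double bond, and the ring left behind has six atoms, all carbon.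

Of this reaction's class 34 reactions are computed by us and summarised on a card (the numbers of one class's reactions, counted together); each is, as drawn, a retro-Diels-Alder loss of carbon dioxide from the bicyclic adduct of a 2-pyrone and an alkene; these reactions all start from the adduct of 2-pyrone and an (E)-1,2-disubstituted alkene. The setting: electronic energy, ωB97M-V/def2-TZVP//B3LYP-D3(BJ)/def2-SVP, the gas phase; a barrier is measured from the minimum at the reactant end of the path. The card's barriers have a median of 39.5 kcal/mol; eight of ten lie between 38.1 kcal/mol and 40.4 kcal/mol. For a member left out, the estimate by the others' median lies 0.8 kcal/mol from its calculated barrier on the mean; it comes within two kcal/mol for 94% of the members. Left out in its turn, this reaction is given 39.4 kcal/mol. Computed for this reaction itself, the barrier is 40.4 kcal/mol. This reaction's barrier falls at the upper edge of the span of eight of ten of the card's barriers, within 0.1 kcal/mol of that end. The estimate came out 1.0 kcal/mol too low, a miss about as large as the card's mean error of 0.8 kcal/mol. At the saddle point, the card has C9-C5 between 1.77 Å and 1.81 Å in eight of ten reactions and estimates 1.78 Å; calculated: 1.81 Å; the card has C7-O6 between 2.15 Å and 2.21 Å in eight of ten reactions and estimates 2.18 Å; calculated: 2.15 Å.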